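What sits on the reacting atoms? The reactant `[H]/N=[C:8]1\[CH:9]=[C:3](CC)C[CH2:1]1` is a five-membered ring. C8 is the ring carbon that carries the exocyclic imine nitrogen. C9 is its neighbour, with one hydrogen, and it is drawn with a double bond to C3. C3 bears the ethyl group. C1 is a ring methylene bonded to C8, and a second methylene lies between C1 and C3.

Which bonds must change? In the product `CC[C:3]1([CH:9]=[C:8]=N)C[CH2:1]1` C1 is bonded to C3 and not to C8. C1-C3 forms, and with the methylene between them a three-membered ring closes. C1-C8 breaks, which opens the five-membered ring. C8-C9 rises to a double bond, and C3-C9 drops to a single bond. The four reacting atoms C1, C8, C9 and C3 make up a ring of four at the saddle point.

What would one expect from the drawings alone? The forecaster reasoned that C1 is a plain methylene with nothing of its own to support it as it shifts. It therefore expected the old bond to be largely ruptured while the new one was only beginning to form. The forecaster thought that the ethyl group and the nitrogen would help a little, but it judged that they could not offset the cost of giving up a carbon-carbon single bond. Both partial bonds should be long, with the breaking one expected to be the shorter of the two in absolute length.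

The energies are electronic energies at B3LYP-D3/TZVP in the gas phase, each side as the set optimised it: the energies and the saddle point come from the RGD1 data set, which assigned the saddle point to this reaction with a trained classifier and reports no path followed from it at a DFT level. Ours are the bond orders (Wiberg, IAO basis) and the IAO charges, at B3LYP-D3(BJ)/def2-SVP on the set's geometries.

How long are the two partial bonds? The calculation gives this comparison: C1-C3 at the transition state, 2.15 Å, is shorter than C1-C8, 2.44 Å. The forecaster's guess that the breaking bond would be the shorter of the two does not hold. On the forming bond, the blind forecast of 2.30 Å for C1-C3 at the transition state is 0.15 Å longer than the calculated value and counts as a hit. On the breaking bond, the forecast of 2.20 Å for C1-C8 is 0.24 Å shorter than the calculated value.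

How far has each bond come? In bond order, C1-C3 stands at 49% of its change in bond order, and C1-C8 stands at 72% of its change in bond order. On the two changing bonds: the blind forecast that C1-C8 would be further along than C1-C3 at the transition state has the numbers leaning in its favour: they put C1-C8 ahead, though not by enough on every measure for a firm call.

Which side does the saddle point look like? By the calculation, the two forming and breaking bonds have made 61% of their change in bond order on average at the transition state, and the transition state is late.

How high is the barrier? The calculation gives a barrier of 87.8 kcal/mol above the reactant. On this height, the blind forecast of 49.0 kcal/mol for the barrier lies 38.8 kcal/mol under the calculated value.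

How do the two sides compare? The calculation gives a reaction energy that comes to 36.5 kcal/mol. For the way back it gives a 51.3 kcal/mol reverse barrier above the product.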